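Start with what is drawn. The reactant `FC(F)[C@@H:9]([CH2:4][CH:8]=[CH2:2])[CH:5]=[CH2:6]` is an open chain with two terminal vinyl ends. C9 is the carbon that carries the difluoromethyl group; it also carries one hydrogen, the vinyl unit made of C5 and C6, and the methylene C4. C4 leads on to the second alkene, made of C8 and the terminal methylene C2. The six labelled carbons thus make a chain running C2, C8, C4, C9, C5, C6, with a double bond at each end and a single bond in the middle. The product `FC(F)/[CH:9]=[CH:5]/[CH2:6][CH2:2][CH:8]=[CH2:4]` has the same six carbons joined up the other way round.

Reading reactant against product gives the changes. C2-C6 forms between the two terminal methylene carbons. C4-C9 breaks in the middle of the chain. C8-C4 rises to a double bond, and C9-C5 rises to a double bond as well, now with the difluoromethyl group sitting directly on the alkene and drawn trans. C2-C8 drops to a single bond, and C5-C6 drops to a single bond. At the transition state the reacting atoms form a ring of six atoms, in a chair shape.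

From the structures alone, the forecaster pictured a single pericyclic event with no intermediate and no shoulder on the way. The forecaster reasoned that both sigma bonds would be partial at the top, so that neither change should clearly precede the other. The forecaster thought that trading a terminal alkene for an internal one should release energy, and it reasoned that this would pull the top of the hill toward the reactant side. For the height, the forecaster assumed the parent rearrangement as a yardstick, and it thought the difluoromethyl group would trim that value slightly.

Now to the computed path, walked from the reactant end. Two conventions come beforehand: what follows is electronic energy at B3LYP-D3(BJ)/def2-SVP in the gas phase wherever nothing else is named, with each barrier counted from the minimum at the reactant end of the path, and the charges are IAO charges and the bond orders are of Wiberg's kind, in the IAO basis.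

The place to look near the start is the gap between the two chain ends and the middle bond at C9: at 4% of the stretch of the path in which the bonds change the electronic energy at B3LYP-D3(BJ)/def2-SVP in the gas phase is 11.0 kcal/mol above the minimum at the reactant end of the path, with C2-C6 at 2.57 Å (bond order 0.06), C4-C9 at 1.60 Å (0.92).

Where does the top lie? In the calculation, the transition state comes at 50% of the stretch of the path in which the bonds change. On that question of position, the blind forecast that the transition state would be early does not hold: judged by how far the bond changes have come, the transition state is central.

The height of the hill is the number a chemist wants next. The path tops out at a barrier of 31.4 kcal/mol in electronic energy above the minimum at the reactant end of the path at B3LYP-D3(BJ)/def2-SVP in the gas phase. A single-point energy on the same geometries yields a barrier of 37.8 kcal/mol in electronic energy above the minimum at the reactant end of the path at ωB97M-V/def2-TZVP//B3LYP-D3(BJ)/def2-SVP in the gas phase. The blind forecast of 33.0 kcal/mol for the barrier in electronic energy above the minimum at the reactant end of the path at B3LYP-D3(BJ)/def2-SVP in the gas phase came out 1.6 kcal/mol too high, which counts as a hit.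

What about the timing of the two sigma bonds? Along the path, C4-C9 reaches half of its change at 48% of the stretch of the path in which the bonds change, and C2-C6 reaches half of its change at 52% of that stretch. As to the sequence, the blind forecast that the two bonds would change together along the path is left without a verdict here.

Past the top, the same two distances are worth checking again close to the product end, where at 96% of the stretch of the path in which the bonds change the electronic energy at B3LYP-D3(BJ)/def2-SVP in the gas phase is 11.2 kcal/mol above the minimum at the reactant end of the path, with C2-C6 at 1.60 Å (bond order 0.93), C4-C9 at 2.55 Å (0.06).

That leaves the overall form of the profile: the blind forecast that the path would run in one stage holds: the path runs in one stage.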